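In `C[Si](C)(C)C[C:4]1=[CH:5][CH2:1][O:9][S@@:3](=O)[CH2:2]1` a six-membered ring runs through C2, S3, O9, C1, C5 and C4, with a further oxygen on S3 outside the ring and a double bond between C4 and C5. A (trimethylsilyl)methyl group stands on C4, a reacting atom bonded to C2 and C5. In `O=[S@@:3]1[CH2:2][CH:4]=[CH:5][CH2:1][O:9]1` the same position carries hydrogen, and this is the one change between the two members. Read from the drawing, `C[Si](C)(C)C[C:4]1=[CH:5][CH2:1][O:9][S@@:3](=O)[CH2:2]1>>C[Si](C)(C)C[C:4]([CH:5]=[CH2:1])=[CH2:2].O=[S:3]=[O:9]` breaks C2-S3 and C1-O9 and releases sulfur dioxide beside a diene. C2-C4 and C5-C1 each rise to a double bond, C4-C5 drops to a single bond, and O9-S3 rises to a double bond. The group thus stands on an atom that keeps its neighbours, directly beside C2, the carbon that parts from S3.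

The forecaster reasoned that the carbon-silicon bond of the group would donate into the pi system. It reasoned that the carbon framework would give up electron density to the departing sulfur dioxide and that partial positive charge would appear on that framework. Silicon should stabilise positive charge beta to itself, so the group was expected to lower the transition state more than the reactant. The forecaster judged that an effect passed through one saturated carbon would be attenuated. The forecaster concluded that the (trimethylsilyl)methyl member would have the lower barrier, with the attenuation limiting the gap.

Energies are given in electronic energy at ωB97M-V/def2-TZVP//B3LYP-D3(BJ)/def2-SVP in the gas phase, unless something else is named, and a barrier is counted from the reactant at its lowest located minimum. The blind forecast that the (trimethylsilyl)methyl member would have the lower barrier holds: the barrier in electronic energy above the reactant at its lowest located minimum at ωB97M-V/def2-TZVP//B3LYP-D3(BJ)/def2-SVP in the gas phase for the hydrogen member, 26.0 kcal/mol, is higher than that for the (trimethylsilyl)methyl member, 23.5 kcal/mol. On the size of the gap, the blind forecast of 1.5 kcal/mol for the gap by which the (trimethylsilyl)methyl member would lie below the other, both barriers taken in electronic energy above the reactant at its lowest located minimum at ωB97M-V/def2-TZVP//B3LYP-D3(BJ)/def2-SVP in the gas phase, came out 1.0 kcal/mol too small, which counts as a hit. Placed side by side in the calculation, the barrier in electronic energy above the reactant at its lowest located minimum at ωB97M-V/def2-TZVP//B3LYP-D3(BJ)/def2-SVP in the gas phase of the (trimethylsilyl)methyl member lies 2.5 kcal/mol below that of the hydrogen member.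

In both members the reacting atoms of the transition state form a ring of six atoms, and the path is endo. For what follows, the bond orders are of Wiberg's kind, in the IAO basis, at B3LYP-D3(BJ)/def2-SVP. C2 is the neighbour of C4, and the next question concerns C2-S3. The share of its change in bond order that C2-S3 has made at the transition state of the hydrogen member, 56%, is larger than that at the transition state of the (trimethylsilyl)methyl member, 50%. At the other breaking bond, the share of its change in bond order that C1-O9 has made at the transition state of the hydrogen member, 57%, is smaller than that at the transition state of the (trimethylsilyl)methyl member, 65%. For the pair, the mean share of their change in bond order that the two breaking bonds have made at the transition state of the hydrogen member, 56%, and that at the transition state of the (trimethylsilyl)methyl member, 57%, are about the same. The evenness of the change has its own measure, and the synchronicity at the transition state of the hydrogen member, 0.99, is larger than that at the transition state of the (trimethylsilyl)methyl member, 0.87. As for the place of the saddle point on the path, the transition state is central in both members. The step ends in the separated diene and sulfur dioxide, and the reaction energy in electronic energy between the separate, relaxed molecules of the two sides at ωB97M-V/def2-TZVP//B3LYP-D3(BJ)/def2-SVP in the gas phase for the hydrogen member, 8.8 kcal/mol, is lower than that for the (trimethylsilyl)methyl member, 11.3 kcal/mol. For the method that supplied the geometries, the barrier in electronic energy above the reactant at its lowest located minimum at B3LYP-D3(BJ)/def2-SVP in the gas phase for the (trimethylsilyl)methyl member, 19.5 kcal/mol, is lower than that for the hydrogen member, 21.5 kcal/mol.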